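A: Start with what the forecaster could see. It had the drawn reactant `[CH2:7]=[CH:1][CH2:6][O:8][C:3](=[CH2:4])SC`, the drawn product `C=CCCC(=O)SC`, the list of bonds that change and the question. It had no geometry and no energy.

B: Then read the drawing to me.

A: C3 carries a methylthio group, the methylene end C4 and the oxygen O8. O8 is joined to C6, and C6 goes on to C1 and the terminal carbon C7. In the product, O8 is the carbonyl oxygen on C3.

B: Which bonds are at stake?

A: C4-C7 forms. O8-C6 breaks. C1, C6, O8, C3, C4 and C7 are the six reacting atoms, in a chair.

B: How did the reasoning go from there to a barrier?

A: The forecaster reasoned that the sulfur lone pair on C3 would steady positive character growing there as the oxygen let go of its carbon. It thought that the carbonyl group in the making would be stabilised by the neighbouring sulfur, so the barrier should come out lower than for the bare parent shift.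

B: And the geometry?

A: The forecaster argued that the step should be strongly downhill, since a carbon-oxygen double bond would replace the enol ether. It expected the sulfur group to push both changing bonds toward greater lengths. From both points it concluded that the saddle point would lie early, with the new bond expected to be still long and the old one expected to be stretched only somewhat.

B: Now the optimised saddle point. Where does the new bond stand?

A: The chair structure has a C4-C7 distance of 2.42 Å at the transition state, against a C4-C7 distance of 1.54 Å at the product end of the path. On that length, the blind forecast of 2.35 Å for C4-C7 at the transition state came out 0.07 Å too short, which counts as a hit.

B: The bond to oxygen?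

A: The path starts with an O8-C6 distance of 1.44 Å at the reactant end of the path, and the saddle point shows an O8-C6 distance of 1.87 Å at the transition state. The forecast of 1.95 Å for O8-C6 came out 0.08 Å too long, which counts as a hit.

B: Lengths are one yardstick. What do the bond orders say?

A: A convention comes with them: bond orders are Wiberg bond orders in the IAO basis and charges are IAO charges, at B3LYP-D3(BJ)/def2-SVP. The two bonds appear as C4-C7 with a bond order of 0.28 at the transition state and O8-C6 with a bond order of 0.47.

B: As progress?

A: C4-C7 has covered 28% of the way to its product bond order, and O8-C6 has covered 49% of the way to its product bond order. On average the two forming and breaking bonds stand at 38% of their change in bond order.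

B: That brings us to the place of the saddle point on the way.

A: Regarding that place, the blind forecast that the transition state would be early holds: the saddle point is early.

B: Does the vibration involve both bonds?

A: The structure has a single imaginary frequency of 465i cm-1. Within it, O8-C6 makes up 62% of the stretching of the two forming and breaking bonds in the imaginary mode, and C4-C7 makes up 38% of the stretching of the two forming and breaking bonds in the imaginary mode.

B: Any intermediate?

A: In the calculation, the path runs in one stage.

B: Then the energies. State the convention.

A: It is this: unless something else is named, an energy here is an electronic energy with zero-point energy at ωB97X-D/def2-TZVP on geometries from B3LYP-D3(BJ)/def2-SVP in the gas phase, and a barrier is counted from the reactant at its lowest located minimum. Across the step the calculation gives a reaction energy in electronic energy with zero-point energy between the separate, relaxed molecules of the two sides at ωB97X-D/def2-TZVP//B3LYP-D3(BJ)/def2-SVP in the gas phase that comes to -30.6 kcal/mol.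

B: How high is the climb?

A: The chair saddle point stands for a barrier in electronic energy with zero-point energy above the reactant at its lowest located minimum at ωB97X-D/def2-TZVP//B3LYP-D3(BJ)/def2-SVP in the gas phase that comes to 25.1 kcal/mol. For this height, the blind forecast of 24.0 kcal/mol for the barrier in electronic energy with zero-point energy above the reactant at its lowest located minimum at ωB97X-D/def2-TZVP//B3LYP-D3(BJ)/def2-SVP in the gas phase came out 1.1 kcal/mol too low, which counts as a hit.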